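What can be read off the drawings before any energy is asked for? In the diene `[CH2:5]=[CH:2]/[CH:3]=[CH:7]/OC` a methoxy group sits on C7, at one end of the four-carbon chain C7, C3, C2, C5, and the other end, C5, is a plain methylene. In the second partner `[CH2:4]=[CH:9]C#N` a cyano group sits on C9, and C4 is a methylene end. Two new bonds close a ring of six atoms: C5-C9 forms and C7-C4 forms. C2-C3 rises to a double bond, while C5-C2, C3-C7 and C9-C4 each drop to a single bond. The product is `CO[C@H]1C=CC[C@@H](C#N)C1`, and the transition state is endo.

How high should the climb be? The forecaster reasoned that the methoxy group would push up the diene's highest occupied orbital. It reasoned that the cyano group would pull down the lowest empty orbital of the other partner, so that the gap should be small. A barrier clearly below that of the unsubstituted parent pair was therefore expected. For the reaction energy the forecaster argued that trading two pi bonds for two sigma bonds should release much energy, and that the two substituents should change this little.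

A barrier is a number only once its convention is fixed: what follows is electronic energy at ωB97M-V/def2-TZVP on geometries from B3LYP-D3(BJ)/def2-SVP in the gas phase wherever nothing else is named, with each barrier counted from the separated molecules. The calculation gives a barrier of 20.5 kcal/mol in electronic energy above the separated molecules at ωB97M-V/def2-TZVP//B3LYP-D3(BJ)/def2-SVP in the gas phase. On that count, the blind forecast of 16.0 kcal/mol for the barrier in electronic energy above the separated molecules at ωB97M-V/def2-TZVP//B3LYP-D3(BJ)/def2-SVP in the gas phase came out 4.5 kcal/mol too low. For the whole step the calculation gives a reaction energy of -42.5 kcal/mol in electronic energy between the separate, relaxed molecules of the two sides at ωB97M-V/def2-TZVP//B3LYP-D3(BJ)/def2-SVP in the gas phase, and the blind forecast of -38.0 kcal/mol for the reaction energy in electronic energy between the separate, relaxed molecules of the two sides at ωB97M-V/def2-TZVP//B3LYP-D3(BJ)/def2-SVP in the gas phase came out 4.5 kcal/mol too high.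

Which kind of energy is meant? Zero-point energy is the vibrational energy that a molecule keeps even in its lowest vibrational state. By the calculation, going from electronic energy to electronic energy with zero-point energy raises the barrier by 1.9 kcal/mol. One kind further, going from electronic energy to enthalpy moves the barrier by 0.9 kcal/mol, which counts as about the same. Next comes free energy, where going from electronic energy to free energy (harmonic, 1 atm) raises the barrier by 14.8 kcal/mol. With the low modes treated differently the calculation gives a barrier of 35.7 kcal/mol in free energy (low modes after Grimme, 1 atm) above the separated molecules at ωB97M-V/def2-TZVP//B3LYP-D3(BJ)/def2-SVP in the gas phase. What does the standard state do? Against the electronic starting value, going from electronic energy to free energy (low modes after Grimme, 1 M) raises the barrier by 13.3 kcal/mol.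

From where is the count taken? The two partners can also form a complex, and from that zero the calculation gives a barrier of 22.5 kcal/mol in electronic energy above the complex of the two partners at ωB97M-V/def2-TZVP//B3LYP-D3(BJ)/def2-SVP in the gas phase. In free energy from the same zero it gives a barrier of 25.7 kcal/mol in free energy (low modes after Grimme, 1 atm) above the complex of the two partners at ωB97M-V/def2-TZVP//B3LYP-D3(BJ)/def2-SVP in the gas phase. How far apart do the two zeros lie at the level of the geometries? There, counted from the complex of the two partners the barrier in electronic energy at B3LYP-D3(BJ)/def2-SVP in the gas phase is 3.2 kcal/mol higher than counted from the separated molecules. The depth of the complex is no sharp number here: in a double-zeta basis close partners borrow each other's basis functions, and that lowers both the complex and the transition state by a few kcal/mol against the separated molecules.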